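Which bonds change in `C1COC([C:2]2=[CH:5][CH:3]=[CH:9][C@H:6]2[SiH3:8])O1>>C1COC([C@@:2]2([SiH3:8])[CH:6]=[CH:9][CH:3]=[CH:5]2)O1`, and what barrier do two kinds of calculation give for this step? Si8-C2 has to be made and Si8-C6 has to be broken. As drawn, from left to right, this step is a [1,5]-sigmatropic shift of a silyl group around a cyclopentadiene ring. The reactant has a five-membered carbon ring, a cyclopentadiene, with a substituent on each of two neighbouring ring carbons. Going round that ring from C2, the atoms are C5, C3, C9 and C6, and C6 is bonded to C2 as well. As drawn, the double bonds are C2-C5 and C3-C9, and C5-C3 and C6-C9 are single bonds. C6 is the saturated ring carbon: it bears Si8, the silicon of the silyl group, and one hydrogen. Si8 carries three hydrogens, and it keeps them through the step. C5, C3 and C9 bear one hydrogen each. C2 bears no hydrogen. Its substituent is a dioxolane, a five-membered ring of two oxygens, two methylene carbons and one acetal carbon. The acetal carbon stands between the two oxygens, carries one hydrogen and is the atom bonded to C2. No bond of the dioxolane ring changes in the step. C2-C5 drops to a single bond and C3-C9 drops to a single bond. C5-C3 rises to a double bond and C6-C9 rises to a double bond. The product is a cyclopentadiene with a new saturated ring carbon, C2, which bears Si8 and the acetal carbon; C6 now bears one hydrogen as its only substituent. Counted from the reactant at its lowest located minimum: electronic energies, gas phase, geometries from B3LYP-D3(BJ)/def2-SVP throughout. +0.4 kcal/mol: by so much this step's barrier moves from B3LYP-D3(BJ)/def2-SVP, 14.5 kcal/mol, to B3LYP-D3(BJ)/def2-TZVP, 14.9 kcal/mol. The 212 steps of its class computed alike show -0.1 kcal/mol in the median for that change, eight of ten between -0.5 kcal/mol and +0.3 kcal/mol: this step lies over the upper end of that span. The class's median move, -0.1 kcal/mol, is small: what counts on a next step of this class computed alike is the allowance: the barrier at B3LYP-D3(BJ)/def2-SVP with the median added came within 0.4 kcal/mol of the barrier at B3LYP-D3(BJ)/def2-TZVP in eight of ten or more of these steps. Held against this step: the sum, 14.4 kcal/mol, lies 0.5 kcal/mol from the barrier at B3LYP-D3(BJ)/def2-TZVP, 14.9 kcal/mol: outside the allowance.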